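The groups beside the reacting atoms are a propyl chain on the alcohol carbon, a methyl group on the imine nitrogen and a trifluoroethyl group on the imine carbon, in the reaction as drawn: `CCC[CH2:3][OH:5].C/[N:9]=[CH:7]/CC(F)(F)F>>CCC[CH:3]=[O:5].C[NH:9][CH2:7]CC(F)(F)F`. As drawn, from left to right, this step is an uncatalysed transfer of two hydrogens from an alcohol to an imine. In the alcohol `CCC[CH2:3][OH:5]`, C3 carries the propyl chain, the oxygen O5 and two hydrogens, of which H3 is the one transferred, and O5 carries H5. The imine `C/[N:9]=[CH:7]/CC(F)(F)F` has its double bond between N9 and C7. C7 bears one hydrogen and a methylene carbon, and that methylene carbon carries the trifluoromethyl group. The bonds H3-C3 and O5-H5 break, and the bonds H3-C7 and H5-N9 form. C3-O5 rises to a double bond, and C7-N9 drops to a single bond. The products are the aldehyde `CCC[CH:3]=[O:5]`, with its new carbonyl group at C3 and O5, and the amine `C[NH:9][CH2:7]CC(F)(F)F`, whose N9 now bears the former H5 and whose C7 now bears the former H3. Both barriers are electronic energies in the gas phase, counted from the separated molecules, on geometries from B3LYP-D3(BJ)/def2-SVP. 19.7 kcal/mol at B3LYP-D3(BJ)/def2-SVP, 24.9 kcal/mol at B3LYP-D3(BJ)/def2-TZVP: this step's barrier moves by +5.2 kcal/mol between the two. The median move among 188 steps of its class computed alike is +5.7 kcal/mol; the middle eight tenths reach from +4.9 kcal/mol to +6.7 kcal/mol: this step lies inside that span. For a next step computed alike expect the barrier at B3LYP-D3(BJ)/def2-TZVP within 1.0 kcal/mol of its barrier at B3LYP-D3(BJ)/def2-SVP plus the class's median: the sum lay that near in eight of ten or more of the steps counted. The bare distance between this step's two barriers is 5.2 kcal/mol; counting the median in, the sum is 25.4 kcal/mol, the distance 0.5 kcal/mol: within the allowance. This step is not among the 188 steps counted.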